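In the reaction `N#Cc1ccc(/[CH:1]=[CH:2]\[CH2:7][N:9]=[N+:3]=[N-:6])cc1>>N#Cc1ccc([C@H:1]([CH:2]=[CH2:7])[N:6]=[N+:3]=[N-:9])cc1`, a benzene ring carrying a cyano group para to the chain sits on C1, one end of the cis double bond C2-C1, and the azide group sits on C7 through N9. The step drawn here, read from left to right, is a [3,3]-sigmatropic shift of an allylic azide (Winstein rearrangement). The reactant is an allylic azide in which C7 is a methylene carbon joined to C2. Its azide group runs N9, N3, N6, with the formal positive charge on the central N3 and the formal negative charge on the terminal N6. The product is an allylic azide as well, and its C1 carries a hydrogen, the ring, a vinyl group and the azide group. C1 is a stereocentre there, drawn with one defined configuration. The azide group of the product runs N6, N3, N9, with the formal positive charge on the central N3 and the formal negative charge on the terminal N9. On the product side the new bond N6-C1 forms, and the bond N9-C7 is lost. C2-C1 drops to a single bond, and C7-C2 rises to a double bond, which makes C7 the methylene end of the vinyl group. The comparison is of electronic energies in the gas phase; the geometries come from B3LYP-D3(BJ)/def2-SVP and stay the same at both levels; by reaction energy is meant the difference between the reactant and the product, each at its lowest located minimum. This step's reaction energy reads 2.7 kcal/mol at B3LYP-D3(BJ)/def2-SVP and 0.3 kcal/mol at ωB97M-V/def2-TZVP; the shift is -2.4 kcal/mol. Within the class, over 108 counted steps, the shift has a median of -1.6 kcal/mol, eight of ten from -2.5 kcal/mol to -0.5 kcal/mol; this step is among those counted and lies inside that span. Given a further step of the class, the class's rule gives that step's reaction energy at ωB97M-V/def2-TZVP as the one at B3LYP-D3(BJ)/def2-SVP less 1.6 kcal/mol, allowing 1.1 kcal/mol (how far that span reaches from its median); that margin is on the change of level alone. On this step: 2.7 kcal/mol less 1.6 kcal/mol gives 1.1 kcal/mol, where ωB97M-V/def2-TZVP gives 0.3 kcal/mol, 0.8 kcal/mol away, inside the margin.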